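`[CH2:1]=[O+:9][O-:6].CO[C:3]1=[CH:2]CCC1=O`

A methoxy group sits on C3 of the alkene, and the carbonyl carbon of a ketone stands next to C3, in `[CH2:1]=[O+:9][O-:6].CO[C:3]1=[CH:2]CCC1=O>>CO[C@:3]12C(=O)CC[C@H:2]1[O:6][O:9][CH2:1]2`. C2, the partner of C3 in the alkene, carries one hydrogen.

The step drawn here, read from left to right, is a 1,3-dipolar cycloaddition of a carbonyl oxide to an alkene.

What are the two molecules on the left? In `[CH2:1]=[O+:9][O-:6]`, the carbonyl oxide, C1 is a methylene end double-bonded to O9. O9 carries the formal positive charge and is joined to O6, which carries the formal negative charge. In `CO[C:3]1=[CH:2]CCC1=O`, the alkene, C3 and C2 stand in a five-membered ring with two methylene groups and the carbonyl carbon.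

Which bonds are new, and which are gone? Two bonds form: C1-C3 and O6-C2. The double bonds between C1 and O9 and between C3 and C2 are gone. C1-O9 drops to a single bond. C3-C2 drops to a single bond.

What stands on the right? The product `CO[C@@:3]12[CH2:1][O:9][O:6][C@@H:2]1CCC2=O` holds two five-membered rings that share C3 and C2. The new ring runs through C3, C2, O6, O9 and C1, and neither oxygen in it carries a formal charge. C3 and C2 are both stereocentres as drawn.

The energies are electronic, in the gas phase; by reaction energy is meant the difference between the separate, relaxed molecules of the two sides; the geometries come from B3LYP-D3(BJ)/def2-SVP and stay the same at both levels.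

From B3LYP/def2-SVP to B3LYP-D3(BJ)/def2-SVP this step's reaction energy goes from -52.8 kcal/mol to -59.0 kcal/mol; that is a shift of -6.2 kcal/mol.

Within the class, over 241 counted steps, the median shift is -5.2 kcal/mol and eight of ten fall between -6.5 kcal/mol and -4.5 kcal/mol; this step is among those counted and lies inside that span.

As to a further step of the class, the reaction energy at B3LYP-D3(BJ)/def2-SVP is estimated as the one at B3LYP/def2-SVP less 5.2 kcal/mol; the margin is 1.3 kcal/mol, that span's farthest reach from its median; what the margin covers is the shift's spread among the counted steps, not the error of either level.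

For this step the rule yields -52.8 kcal/mol less 5.2 kcal/mol, that is -58.0 kcal/mol, against -59.0 kcal/mol at B3LYP-D3(BJ)/def2-SVP, 1.0 kcal/mol away, inside the margin.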